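`C(c1ccccc1)(=O)N1C[C@@H]2[C@H](C1)[CH2:7][N:2]([C:3]([C:6](=O)[c:4]1c3c(c(ncc3OC)Cl)[nH]c1)=[O:5])[CH2:1]2`

On the carbon side of the moving part, C3 carries the carbonyl oxygen O5 and joins the ketone carbon C6, which is bonded to C4 of a fused heteroaromatic ring system. On the nitrogen side, N2 sits in a five-membered ring and holds the methylenes C1 and C7; that ring is fused to a second five-membered ring whose nitrogen bears a benzoyl group.

`C(c1ccccc1)(=O)N1C[C@@H]2[C@H](C1)[CH2:7][N:2]([C:3]([C:6](=O)[c:4]1c3c(c(ncc3OC)Cl)[nH]c1)=[O:5])[CH2:1]2`

No bond forms or breaks: this is a turn around the carbon-nitrogen bond in a tertiary amide. The moving part is C3-N2, the link between these groups. Behind the geometries and energies stands a neural network potential named OrbMol v2.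

A forecaster saw the structures, the kind of step and a remark on the starting form, and no number. The forecaster took the link as a tertiary amide whose partial double bond had to be broken, and reasoned that the ring pinned C1 and C7 back, leaving N2 a good donor with modest crowding. The neighbouring ketone seemed to strengthen that donation a little, but the forecaster mistakenly thought that the twisted dicarbonyl unit set its carbonyls competing for the nitrogen's electrons (only the amide carbonyl is conjugated with N2), which pushed the estimate toward the bottom of the ordinary dialkyl amide range. At the transition state the forecaster pictured N2 turning pyramidal and its lone pair leaving conjugation, which pointed to a stretched axis. The end states seemed to differ only in which ring methylene faced O5. The fused bicycle looked almost mirror-symmetric about N2, with the only true asymmetry far off in the benzoyl amide and the chiral twist of the ketoamide. The forecaster therefore judged the energy difference tiny, with the end slightly above the start.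

Energies are gas-phase electronic energy, counted from the starting form. The calculation shows a barrier of 18.5 kcal/mol. The path started from one starting conformer. On the barrier the forecaster gave 16.0 kcal/mol, which is 2.5 kcal/mol too low. The end lies 4.4 kcal/mol above the start, which leaves a barrier of 14.1 kcal/mol for the way back. The guess of 0.2 kcal/mol for end minus start came out 4.2 kcal/mol too low. OrbMol v2 was fitted to ωB97M-V in def2-TZVPD.

Now follow the atoms around the turn. C7 and C1 trade places: C7 is on the side of O5 in the first minimum, C1 in the second minimum. The torsion angle O5-C3-N2-C7 passes from about 0° through 60° at the transition state to about 170°, and the dihedral angle O5-C3-N2-C1 runs from about 180° in the first minimum to -60° at the saddle and to about 5° in the second minimum. At the saddle point both groups on N2 lean toward O5, one on each face of the carbonyl plane. C3-N2 is 1.35 Å in the first minimum, 1.43 Å at the transition state and 1.35 Å in the second minimum. For the axis at the saddle point the guess, 1.43 Å, equals what was computed. The total of the bond angles around N2 moves from 360° through about 335° in the transition structure to 358°. C3-O5 runs from 1.22 Å in the first minimum to 1.20 Å at the transition state and to 1.22 Å in the second minimum. At the saddle point the tilt about C6-C3, counted from flat, comes to about 55°; it is about 80° in the first minimum and about 70° in the second minimum. Only one of the two paths over the top was followed.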